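The reaction `N#C[C:9]1=[CH:2][CH:4]=[CH:8]C1.N#C[C:1]#[C:6]C#N>>N#C[C@@:9]12C[C@@H:8]([CH:4]=[CH:2]1)[C:6](C#N)=[C:1]2C#N` calls for two new bonds, C9-C1 and C8-C6. As drawn, from left to right, this step is a Diels-Alder reaction with an alkyne as the dienophile. The diene `N#C[C:9]1=[CH:2][CH:4]=[CH:8]C1` is a five-membered carbocycle: C9, C2, C4 and C8 form the diene chain, with double bonds C9-C2 and C4-C8, and a methylene group closes the ring between C9 and C8. C9 carries a cyano group, while C2, C4 and C8 each carry one hydrogen. The alkyne `N#C[C:1]#[C:6]C#N` is dicyanoacetylene, whose triple bond C1-C6 has a cyano group on each carbon. The new bond C9-C1 joins the cyano-bearing end of the diene to C1, and the new bond C8-C6 joins the hydrogen-bearing end to C6. On the product side, C9-C2 and C4-C8 each drop to a single bond, C2-C4 rises to a double bond, and C1-C6 drops to a double bond. The product `N#C[C:6]1=[C:1](C#N)[C@@:9]2(C#N)[CH:2]=[CH:4][C@@H:8]1C2` is a tricyano norbornadiene: C9 and C8 are its bridgeheads, linked by the methylene group as a one-carbon bridge and by the two-carbon bridges C2-C4 and C1-C6. Both bridgeheads are drawn as stereocentres. One set of geometries, optimised at B3LYP-D3(BJ)/def2-SVP, serves both levels; by reaction energy is meant the difference between the separate, relaxed molecules of the two sides; all energies are electronic energies in the gas phase. At B3LYP-D3(BJ)/def2-SVP this step's reaction energy is -30.2 kcal/mol; at B3LYP-D3(BJ)/def2-TZVP it is -25.2 kcal/mol, a shift of +5.0 kcal/mol. For this class (121 counted steps), the shift has its median at +5.7 kcal/mol; +4.9 kcal/mol to +8.3 kcal/mol holds eight of ten; this step is among those counted and lies inside that span. With a further step of this class in hand, the estimate of the reaction energy at B3LYP-D3(BJ)/def2-TZVP is the value at B3LYP-D3(BJ)/def2-SVP plus 5.7 kcal/mol; 2.6 kcal/mol is the margin, as far as that span reaches from the median; the margin tells how well the one level can stand in for the other in this class, not how accurate either is. Worked on this step, -30.2 kcal/mol plus 5.7 kcal/mol makes -24.5 kcal/mol; at B3LYP-D3(BJ)/def2-TZVP the calculation gives -25.2 kcal/mol, a gap of 0.7 kcal/mol, inside the margin. With the geometries unchanged, a better level, ωB97M-V/def2-TZVP, gives this step a reaction energy of -36.9 kcal/mol.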